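`CC(=O)/[CH:1]=[N+:4](/C)[O-:5].CC(C)(C)[C:9]#[CH:6]`

In both reactions the same molecule takes part, `CC(=O)/[CH:1]=[N+:4](/C)[O-:5]`. C1 carries the acetyl group and a double bond to N4; N4 carries a methyl group and a positive formal charge; O5 carries a negative formal charge. The second molecule in both is an alkyne whose two triple-bonded carbons are C9 and C6, with a hydrogen on C6. C1-C9 forms, O5-C6 forms, C1-N4 drops to a single bond, C6-C9 drops to a double bond, and a ring of five atoms closes. The tert-butyl member runs as `CC(=O)/[CH:1]=[N+:4](/C)[O-:5].CC(C)(C)[C:9]#[CH:6]>>CC(=O)[C@@H:1]1[N:4](C)[O:5][CH:6]=[C:9]1C(C)(C)C`, and the 2-pyridyl member as `CC(=O)/[CH:1]=[N+:4](/C)[O-:5].c1ccc([C:9]#[CH:6])nc1>>CC(=O)[C@H:1]1[N:4](C)[O:5][CH:6]=[C:9]1c1ccccn1`.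

What differs between the two? The group on C9: tert-butyl in one member, 2-pyridyl in the other. C9 is itself a reacting atom, one end of the new bond C1-C9, and the group stands directly on it.

What does this one change do to the barrier? The level is ωB97M-V/def2-TZVP//B3LYP-D3(BJ)/def2-SVP in the gas phase, the energies are given in electronic energy and a barrier is counted from the separated molecules, unless something else is named. From the tert-butyl member to the 2-pyridyl member the barrier in electronic energy above the separated molecules at ωB97M-V/def2-TZVP//B3LYP-D3(BJ)/def2-SVP in the gas phase goes down by 4.1 kcal/mol, from 13.7 kcal/mol to 9.6 kcal/mol.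

Which bond comes up for inspection at the transition state? The group stands on C9, and C1-C9 is the new bond at that atom. How long is it in each member? C1-C9 at the transition state of the tert-butyl member, 2.30 Å, is longer than that bond at the transition state of the 2-pyridyl member, 2.24 Å.

Next come the bond orders. The bond orders are of Wiberg's kind, in the IAO basis, at B3LYP-D3(BJ)/def2-SVP. Which of the two new bonds has come further in each member? O5-C6 and C1-C9 are about equally far along at the transition state of the tert-butyl member, and at the transition state of the 2-pyridyl member, O5-C6 and C1-C9 are about equally far along.

What of O5-C6 itself, and of the overall progress of the two new bonds? The two members are about the same in the O5-C6 distance, the mean share of their change in bond order that the two forming bonds have made and the synchronicity, all at the transition state. Where on the path does the saddle point stand? The transition state is early in both members.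

Where does each step end, once the ring has closed? The reaction energy in electronic energy between the separate, relaxed molecules of the two sides at ωB97M-V/def2-TZVP//B3LYP-D3(BJ)/def2-SVP in the gas phase for the tert-butyl member, -48.3 kcal/mol, is higher than that for the 2-pyridyl member, -54.4 kcal/mol.

And how do the two barriers look with the energies taken at the level of the optimised structures themselves? The barrier in electronic energy above the separated molecules at B3LYP-D3(BJ)/def2-SVP in the gas phase for the tert-butyl member, 8.7 kcal/mol, is higher than that for the 2-pyridyl member, 5.9 kcal/mol.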